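The forecaster thought of a shift in which six atoms trade their bonds around a ring, on seeing `Cl/[CH:2]=[CH:9]\[O:4][CH2:8][CH:3]=[CH2:7]` set beside `Cl[C@H:2]([CH2:7][CH:3]=[CH2:8])[CH:9]=[O:4]`. What can be read off the drawings without any number? C2 carries the chlorine and is joined by a double bond to C9, which is bound to O4. O4 is bound to the methylene carbon C8, and C8 to C3, which is joined by a double bond to the terminal carbon C7. In the product C2-C7 is a new bond. O4-C8 is lost. C9-O4 rises to a double bond and C8-C3 rises to a double bond. C2-C9 drops to a single bond and C3-C7 drops to a single bond. The reacting atoms form a ring of six atoms at the saddle point, and the shape asked about is the boat.

How high should the climb be? The forecaster reasoned that the boat would cost more than the chair of the same shift. It expected the chlorine on C2 to change the barrier only slightly. From the barrier that it assumed for the unsubstituted chair, the forecaster inferred its value for this boat.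

What should the saddle point look like? The forecaster pictured bond breaking and bond making advanced to a like degree. It expected the polarised carbon-oxygen bond to be clearly stretched, and it expected the incipient carbon-carbon bond to be still long. With both partial bonds judged to lie midway between their two ends, the forecaster concluded that the transition state should be central.

What has to be known to test this? The geometry comes up at once. For reference, the path starts with O4-C8 measuring 1.44 Å at the reactant end of the path. The optimised saddle point has O4-C8 measuring 2.09 Å at the transition state. On that distance, the forecast of 1.95 Å for O4-C8 was 0.14 Å too short, which counts as a hit. And the bond that is being made? In the same structure one finds C2-C7 measuring 2.48 Å, a bond that ends as C2-C7 measuring 1.53 Å at the product end of the path. The blind forecast of 2.22 Å for C2-C7 at the transition state was 0.26 Å too short.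

Distances alone do not say how far a bond has changed, and for that a definition is needed: the bond orders are of Wiberg's kind, in the IAO basis and the charges are IAO charges, at B3LYP-D3(BJ)/def2-SVP. By that yardstick the calculation finds O4-C8 with a bond order of 0.31 at the transition state and C2-C7 with a bond order of 0.28. Counted as progress, O4-C8 has made 66% of its change in bond order, while C2-C7 has made 28% of its change in bond order. Bond breaking is thus ahead of bond making, whereas the forecaster had pictured the two advanced to a like degree. How do the four bonds of the frame stand? On the side of the vinyl ether there are C9-O4 with a bond order of 1.48 and C2-C9 with a bond order of 1.44; on the allyl side, C8-C3 with a bond order of 1.46 and C3-C7 with a bond order of 1.52. Is there a pause along the way? In the calculation the path runs in one stage. Where, then, does the saddle point lie between its two ends? The figure to ask for is the mean: the two forming and breaking bonds have made 47% of their change in bond order on average at the transition state. As to its place on the path, the blind forecast that the transition state would be central holds: the transition state is central.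

The energy remains, and a sceptic asks what kind of energy it is and from where it is counted: barriers are counted from the reactant at its lowest located minimum; unless something else is named they are given in free energy (low modes after Grimme, 1 M), in the gas phase, at ωB97M-V/def2-TZVP//B3LYP-D3(BJ)/def2-SVP. The whole step comes with a -19.4 kcal/mol reaction energy in free energy (low modes after Grimme, 1 M) between the separate, relaxed molecules of the two sides at ωB97M-V/def2-TZVP//B3LYP-D3(BJ)/def2-SVP in the gas phase. The climb to the boat comes out as a barrier of 35.5 kcal/mol in free energy (low modes after Grimme, 1 M) above the reactant at its lowest located minimum at ωB97M-V/def2-TZVP//B3LYP-D3(BJ)/def2-SVP in the gas phase. Set against this number, the blind forecast of 34.0 kcal/mol for the barrier in free energy (low modes after Grimme, 1 M) above the reactant at its lowest located minimum at ωB97M-V/def2-TZVP//B3LYP-D3(BJ)/def2-SVP in the gas phase was 1.5 kcal/mol too low, which counts as a hit.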